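Which groups sit on or next to the reacting atoms? The reaction as drawn is `C/C(c1ccncc1)=[C:2]1/[CH2:7][C:5](=O)[O:1]1>>CC(c1ccncc1)=[C:2]=[CH2:7].O=[C:5]=[O:1]`.

As drawn, from left to right, this step is a loss of carbon dioxide from a 4-alkylidene beta-lactone to an allene.

What does the reactant hold? Its ring has four members: O1, C2, C7 and C5. C5 bears a carbonyl oxygen and stands between the ring oxygen O1 and C7, a methylene carbon with two hydrogens. C2 is bound to O1 and C7 and carries an exocyclic double bond to a carbon with two groups: a methyl group and a pyridine ring, attached through the carbon opposite the ring nitrogen.

Which bonds are lost? Two bonds of the ring: C7-C5 breaks and O1-C2 breaks.

What is new in the products? C7-C2 rises to a double bond, and C2 now bears two double bonds, one to the terminal methylene C7 and one to the carbon with the methyl group and the pyridine ring. C5-O1 rises to a double bond, and C5 now bears two doubly bound oxygens, O1 and the carbonyl oxygen, in a separate molecule of carbon dioxide.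

Both barriers count from the reactant at its lowest located minimum, at B3LYP-D3(BJ)/def2-SVP in the gas phase, with geometries and harmonic frequencies of that level; in this class one molecule passes through the saddle point. Zero-point energy is what a molecule's vibrations keep at absolute zero; a barrier takes in its change from starting point to saddle point. This step's barrier: 48.1 kcal/mol in electronic energy, 45.0 kcal/mol with zero-point energy; the correction is -3.1 kcal/mol. 60 of this class's steps give a median correction of -3.0 kcal/mol; their middle four fifths span -3.3 kcal/mol to -2.7 kcal/mol; the step told here lies inside that range. With 3.0 kcal/mol taken off, the electronic barrier met the barrier with zero-point energy within 0.3 kcal/mol in at least four of five counted steps; the same serves for a further step of the class. Applied here the rule yields 45.1 kcal/mol, the calculation 45.0 kcal/mol; that leaves 0.1 kcal/mol, which is inside the margin.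

How often such an estimate holds was counted on some computed cases of the class; for further cases it may hold less often.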